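`c1ccc([N+:9](=[CH2:8])[O-:6])cc1.C[CH:4]=[CH2:7]`

We start with what stays the same in both reactions. The dipole is `c1ccc([N+:9](=[CH2:8])[O-:6])cc1`: a phenyl group on N9, with C8 and O6 as its two ends. The alkene has a methylene end, C7, and a second carbon, C4. Written out for the methyl member, the reaction is `c1ccc([N+:9](=[CH2:8])[O-:6])cc1.C[CH:4]=[CH2:7]>>C[C@@H:4]1[O:6][N:9](c2ccccc2)[CH2:8][CH2:7]1`. Both reactions build the same two bonds: C8-C7 forms and O6-C4 forms. C8-N9 drops to a single bond, and C7-C4 drops to a single bond as well. The product holds a five-membered ring.

Now the one change. The methyl group on C4 gives way to a methoxy group, in `CO[CH:4]=[CH2:7]`. The change sits directly on an atom that takes on a new bond, O6-C4. What does this do to the barrier? Does O6-C4 respond, or C8-C7 at the methylene end? Where does charge sit on the reacting atoms?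

Here the level is ωB97M-V/def2-TZVP//B3LYP-D3(BJ)/def2-SVP in the gas phase, energies are told in electronic energy and a barrier is measured from the separated molecules, save where something else is named. The members are compared by their endo transition states, and the exo ones are left out. In the calculation, from the methyl member to the methoxy member the barrier in electronic energy above the separated molecules at ωB97M-V/def2-TZVP//B3LYP-D3(BJ)/def2-SVP in the gas phase goes down by 1.7 kcal/mol, from 10.4 kcal/mol to 8.7 kcal/mol. For a second look at the barriers, the barrier in electronic energy above the separated molecules at B3LYP-D3(BJ)/def2-SVP in the gas phase for the methoxy member, 2.0 kcal/mol, is lower than that for the methyl member, 4.5 kcal/mol.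

We look next at the two transition states. The charges are IAO charges and the bond orders are of Wiberg's kind, in the IAO basis, at B3LYP-D3(BJ)/def2-SVP. The transition state is early in both members.

The group stands on C4. The bond to ask about next is O6-C4. How far has it come? The share of its change in bond order that O6-C4 has made at the transition state of the methyl member, 30%, is larger than that at the transition state of the methoxy member, 23%. Then we turn to C8-C7 at the methylene end, and to C8 itself. The two members are about the same in the share of its change in bond order that C8-C7 has made and the charge on C8, all at the transition state. Can we rank the two new bonds within one member? C8-C7 is further along than O6-C4 at the transition state of the methoxy member.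

Where does each step end? The reaction energy in electronic energy between the separate, relaxed molecules of the two sides at ωB97M-V/def2-TZVP//B3LYP-D3(BJ)/def2-SVP in the gas phase for the methoxy member, -43.4 kcal/mol, is lower than that for the methyl member, -40.5 kcal/mol.

Back at the transition states, we look at the charges on the two atoms of the new carbon-oxygen bond. Starting from the carbon, the charge on C4 at the transition state of the methoxy member, 0.11 e, is more positive than that at the transition state of the methyl member, -0.06 e. Across the forming bond, the charge on O6 at the transition state of the methyl member, -0.47 e, is more positive than that at the transition state of the methoxy member, -0.52 e.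

Does the charge on O6 go along with the barrier here?

In this pair the lower barrier in electronic energy above the separated molecules at ωB97M-V/def2-TZVP//B3LYP-D3(BJ)/def2-SVP in the gas phase goes with the more negative charge on O6 at the transition state.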